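You have this step in front of you: `CC/[N:1]=[C:7](\C)[CH-:8][N+:9]#[C:5]C>>CC[n:1]1[c:5](C)[n:9][cH:8][c:7]1C`. As drawn, from left to right, this step is a ring closure of a C-imidoyl nitrile ylide to an imidazole. Which bond has to be made, and which has to be broken? C5-N1 forms, and no bond breaks outright. What happens to the others? Write the product with localised double bonds: C8-C7 rises to a double bond, C7-N1 drops to a single bond, and C5-N9 drops from a triple to a double bond. What do you see in the reactant? C8 carries one hydrogen and the formal negative charge, N9 carries the formal positive charge, and N9 stands between C8 and C5. N1 bears an ethyl group, C5 a methyl group, and C7 a second methyl group. The product is a neutral five-membered ring of N1, C5, N9, C8 and C7.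

The zero of every barrier is the reactant at its lowest located minimum; barriers are told in electronic energy, at B3LYP-D3(BJ)/def2-SVP; a solvent model enters by single points alone, on the geometries optimised in the gas phase. For this step the calculation gives a barrier of 1.3 kcal/mol in the gas phase and of 2.1 kcal/mol in a conductor-like polarizable continuum model of toluene; that makes a shift of +0.8 kcal/mol. Looking at all 64 counted steps of this class, the shift of the barrier has +0.5 kcal/mol as its median and +0.2 kcal/mol to +0.8 kcal/mol as the span of eight in ten; this step, itself counted, lies at the upper edge of that span. For a further step that belongs to this class, add 0.5 kcal/mol to the value in the gas phase, and the result estimates that step's barrier in the conductor-like model of toluene, in most cases within 0.3 kcal/mol, the farthest that the span runs from its median; such a margin leaves the continuum model's own error aside; the margin of this class is larger than half of its median shift (0.3 kcal/mol against 0.5 kcal/mol): in eight of ten counted steps the barrier shifts the same way, by +0.2 kcal/mol at one end and +0.8 kcal/mol at the other. Carried out on this step, the rule gives 1.3 kcal/mol plus 0.5 kcal/mol, that is 1.8 kcal/mol, beside 2.1 kcal/mol computed in the conductor-like model of toluene, a distance of 0.3 kcal/mol, inside the margin; without the 0.5 kcal/mol of the rule the gap is 0.8 kcal/mol.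

How often such an estimate holds was counted on some computed cases of the class; for further cases it may hold less often.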